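`c1cncc(C[S:4][O:1][CH2:7][C:9]#[CH:8])c1`

The bonds change in a ring of five atoms, S4, O1, C7, C9 and C8, in the reaction `c1cncc(C[S:4][O:1][CH2:7][C:9]#[CH:8])c1>>c1cncc(C[S@:4]([CH:8]=[C:9]=[CH2:7])=[O:1])c1`. The reactant is an open chain attached to a pyridine ring: a ring carbon separated from the nitrogen by one further carbon bears a methylene group, and that methylene carbon is bonded to S4. S4 has two single bonds, one to this methylene carbon and one to O1. O1 is singly bonded to C7, a methylene carbon with two hydrogens, and C7 is bonded to C9. C9 is joined by a triple bond to C8, the terminal carbon, which bears one hydrogen. In the reaction the new bond C8-S4 forms, between the alkyne end and the sulfur, and C7-O1 breaks, which detaches the oxygen from its carbon. O1-S4 rises to a double bond. C9-C7 rises to a double bond and C8-C9 drops to a double bond, which places C9 at the centre of two adjacent double bonds and makes C7 a terminal methylene end. S4, now bonded to O1, C8 and the methylene carbon, is drawn as a stereocentre.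

For this reaction's class there is a card (a summary in numbers, counted over reactions of one class), made from 38 reactions that we computed ourselves; as drawn, each is a [2,3]-sigmatropic rearrangement of a propargylic sulfenate to an allenyl sulfoxide; without exception they start from a prop-2-ynyl sulfenate whose sulfur stands on a CH2 group. All energies here are electronic, at ωB97M-V/def2-TZVP//B3LYP-D3(BJ)/def2-SVP in the gas phase, and a barrier is measured from the minimum at the reactant end of the path. The card's barriers: median 23.1 kcal/mol; eight in ten from 22.3 kcal/mol to 24.0 kcal/mol. Tried on its own members, each left out in turn, the median of the others misses the calculated barrier by 0.5 kcal/mol on the mean; 100% of these estimates lie within two kcal/mol. Without this reaction in the count the card's median, its estimate, is 23.1 kcal/mol. This reaction's calculated barrier is 23.5 kcal/mol. Among the card's barriers this one lies inside the span that holds eight of ten. The estimate missed by 0.4 kcal/mol, too low; that is about as large as the card's mean error of 0.5 kcal/mol. At the saddle point, for C8-S4 eight of ten of the card's reactions have 2.27 Å to 2.37 Å, the card estimates 2.31 Å, and the calculation gives 2.36 Å; for C7-O1 eight of ten of the card's reactions have 1.83 Å to 1.94 Å, the card estimates 1.87 Å, and the calculation gives 1.86 Å.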